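`COC(=O)[C:5]1=[C:2](OC(C)C)[O:3][C:4](=[O:7])[C:9]1=[O:1]`

What happens to the atoms of this ring in this step, and what separates its two sides?

Look at the groups on the drawing: an isopropoxy group on C2 and a methyl ester group on C5, in the step `COC(=O)[C:5]1=[C:2](OC(C)C)[O:3][C:4](=[O:7])[C:9]1=[O:1]>>COC(=O)[C:5]([C:2](OC(C)C)=[O:3])=[C:9]=[O:1].[C-:4]#[O+:7]`.

The step drawn here, read from left to right, is a loss of carbon monoxide from a furan-2,3-dione to an alpha-oxoketene.

The left side is one molecule, `COC(=O)[C:5]1=[C:2](OC(C)C)[O:3][C:4](=[O:7])[C:9]1=[O:1]`, a five-membered ring with one oxygen atom among its members and two carbonyl groups on adjacent carbons. The ring's carbon-carbon double bond is C5-C2. C4 is the carbonyl carbon between O3 and C9, with O7 as its oxygen, and C9 is the ketone carbon, with O1 as its oxygen.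

The right side is two molecules: the open-chain ketene `COC(=O)C(=C=O)C(=O)OC(C)C` and carbon monoxide, `[C-]#[O+]`.

Two ring bonds break, O3-C4 and C4-C9. Both belong to C4, and the ring is open on the product side. C4 and O7 make up the carbon monoxide, in which C4-O7 is drawn as a triple bond. No pair of atoms that stood apart in the reactant is joined on the product side: what is new there lies in bonds already present. O3-C2 rises to a double bond, and C2 is now the carbonyl carbon of an isopropyl ester group on C5. C5-C2 drops to a single bond. C9-C5 rises to a double bond, and C5, C9 and O1 form the ketene unit.

The level is B3LYP-D3(BJ)/def2-SVP in the gas phase, for geometries and harmonic frequencies too; the class is one in which one molecule becomes two; both reaction energies are taken between the separate, relaxed molecules of the two sides, the reactant side's energy being taken off the product side's. This step has an electronic reaction energy of 9.9 kcal/mol; with zero-point energy it stands at 6.1 kcal/mol: a correction of -3.8 kcal/mol. The correction is a change in zero-point energy, the energy that every vibration keeps even at absolute zero: where one molecule splits, some of its vibrations turn into translation and rotation of the two parts, which takes from the product side's zero-point energy. Over all 8,144 computed steps in which one molecule becomes two, whatever their class, none larger than 24 non-hydrogen atoms, the corrections have their median at -3.8 kcal/mol; -5.0 kcal/mol to -2.4 kcal/mol holds four in five; for any such step of a class not counted here: take 3.8 kcal/mol off its electronic reaction energy; margin 1.4 kcal/mol. The 350 steps counted for this class have their median correction at -4.3 kcal/mol, and four in five of the corrections lie between -4.5 kcal/mol and -3.9 kcal/mol; this step's own correction lies over that range. The reaction energy with zero-point energy of a further step of this class is estimated by its electronic reaction energy less 4.3 kcal/mol, the margin being 0.4 kcal/mol, as far as that range reaches from the median; it is the correction's spread that the margin measures: how accurate the reaction energy is at this level is another matter. For this step the coarser estimate, 6.1 kcal/mol, meets the computed value to the tenth. With the class known, 9.9 kcal/mol less 4.3 kcal/mol comes to 5.6 kcal/mol, which leaves 0.5 kcal/mol to the computed 6.1 kcal/mol, outside the class's margin of 0.4 kcal/mol; the nearer estimate is the coarser one.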